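`C[c:2]1[n:7][n:6][cH:9][n:1][n:11]1.[CH2:4]=[CH2:8]>>C[C@@:2]12[N:7]=[N:6][C@@H:9]([N:1]=[N:11]1)[CH2:8][CH2:4]2`

`C[c:2]1[n:7][n:6][cH:9][n:1][n:11]1.C[CH:4]=[CH2:8]>>C[C@:2]12[N:7]=[N:6][C@H:9]([N:1]=[N:11]1)[CH2:8][C@@H:4]2C`

As drawn, from left to right, either reaction is a Diels-Alder reaction of an azine with an alkene or allene.

The hydrogen member and the methyl member share one azine: a six-membered ring of four nitrogens and two carbons, read round as C2, N7, N6, C9, N1, N11. C2 bears a methyl group and C9 a hydrogen. This ring meets ethene in the hydrogen member and propene in the methyl member, and in each the two alkene carbons are labelled C4 and C8. The same two bonds form in both reactions: C2-C4 and C9-C8, which join the alkene across the two ring carbons. Neither drawing has a bond that breaks. C4-C8 drops to a single bond. C2-N7, C2-N11, N6-C9 and N1-C9 each drop to a single bond, and N7-N6 and N11-N1 each rise to a double bond. The one group that differs stands on C4: a hydrogen in the hydrogen member, a methyl group in the methyl member. C4 is itself an atom that gains a bond, the one to C2. C8 is a methylene end in both. Each product is bicyclic: C2 and C9 are bridgeheads, linked by three two-atom bridges, N7-N6, N11-N1 and C4-C8.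

The barriers are given in electronic energy, all of them at B3LYP-D3(BJ)/def2-SVP; the energies in both media rest on the geometries optimised in the gas phase; either member's barrier starts from the separated molecules; which barrier is the lower is said only for gaps over 1.0 kcal/mol. In the gas phase one finds a barrier of 8.6 kcal/mol for the hydrogen member and of 9.7 kcal/mol for the methyl member; between the two lies a gap of 1.1 kcal/mol, the hydrogen member being the lower. The hydrogen member's barrier stands at 8.1 kcal/mol and the methyl member's at 9.2 kcal/mol in a conductor-like polarizable continuum model of toluene; the hydrogen member's is the lower by 1.1 kcal/mol. The change from the gas phase to the conductor-like model of toluene moves the hydrogen member's barrier by -0.5 kcal/mol and the methyl member's by -0.5 kcal/mol: taken as the methyl member's barrier less the hydrogen member's, the gap is +1.1 kcal/mol before the change and after, the same to the tenth. With 406 pairs of 314 reactions of this class counted, barriers move by 0.5 kcal/mol in the median, gaps by 0.3 kcal/mol, each taken without its sign; in eight of ten pairs the gap moves by 0.7 kcal/mol at most; 254 of the pairs have a gap that is called in the gas phase: in the conductor-like model of toluene the order is kept in 222 of these, turned round in none and too close to call in 32; the count takes in this pair too. Should a further pair of this class come up, the gap in the conductor-like model of toluene is usually found within 0.7 kcal/mol of the gap in the gas phase; against a gap's 0.3 kcal/mol, a barrier's own median move is 0.5 kcal/mol: more, but not twice as much; these numbers are on the change of medium alone, not on how true the continuum model is. This pair's gap moves by 0.0 kcal/mol, within the allowance of 0.7 kcal/mol; the order of the two holds, with the hydrogen member the lower in the gas phase as in the conductor-like model of toluene.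

How often such an estimate holds was counted on some computed cases of the class; for further cases it may hold less often.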